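The forecaster thought the carbonyl carbon was the place to look. The step as drawn is `C[C@@H:2]1[CH:8]=[C:4](CC#N)[CH2:6][C:5]1=[O:9]>>C/[CH:2]=[CH:8]\[C:4](CC#N)=[CH2:6].[C-:5]#[O+:9]`. As drawn, from left to right, this step is a cheletropic loss of carbon monoxide from a cyclic ketone to a diene. Read it atom by atom. The ring has five atoms: C2, C8, C4, C6 and C5. C2 carries a methyl group, C4 carries a cyanomethyl group, and C8 and C4 share the ring double bond. C6 is a ring methylene between C4 and C5. C5 is the ketone carbon, double-bonded to O9 and joined to C2 and C6. On the right of the arrow stand an open-chain diene and carbon monoxide. C2-C5 and C6-C5 break. C2-C8 rises to a double bond and C4-C6 rises to a double bond, while C8-C4 drops to a single bond. C5 and O9 leave as the triple bond of carbon monoxide. The methyl group stays on C2 and the cyanomethyl group stays on C4.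

The forecaster reasoned that the carbonyl carbon would have to be pushed out of the plane of the ring for the diene orbitals to overlap with it. It reasoned that the barrier would come mainly from that push. The forecaster judged the cyanomethyl group on C4 too remote to matter much. The methyl group was thought to matter more. The forecaster argued that secondary C2 would carry partial radical or cationic character better than the unsubstituted C6. C2-C5 should therefore be stretched further than C6-C5 at the transition state. C6-C5 would act as the hinge for the departing carbon. The methyl group should also weaken the bond it flanks and trim the barrier. Both bonds should be stretched past a normal single bond and should still be some way from severed. The forecaster concluded that the transition state would be central.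

Now to the optimised structures. The path runs in one stage. Take the bond from C5 to the carbon with the methyl group. The calculation has C2-C5 measuring 1.54 Å at the reactant end of the path, then C2-C5 measuring 2.12 Å at the transition state. The forecast of 2.30 Å for C2-C5 is 0.18 Å longer than the calculated value. Now the ring bond from C5 to the methylene carbon. The optimised structures have C6-C5 measuring 1.53 Å at the reactant end of the path, then C6-C5 measuring 2.18 Å at the transition state. The forecast of 1.95 Å for C6-C5 is 0.23 Å shorter than the calculated value. The guess that C2-C5 would be stretched further than C6-C5 does not hold: C6-C5 is slightly the longer at the transition state.

How far have the bonds come at the transition state? Bond orders are Wiberg bond orders in the IAO basis and charges are IAO charges, at B3LYP-D3(BJ)/def2-SVP. Along the carbons that become the diene, the computed structure has a C2-C8 bond order of 1.39 at the transition state, a C8-C4 bond order of 1.40 and a C4-C6 bond order of 1.41. At the departing group it has a C5-O9 bond order of 2.26. The carbon that leaves carries a charge of 0.39 e on C5 at the reactant end of the path, then a charge of 0.20 e on C5 at the transition state. For the two bonds that break, C2-C5 has made 59% of its change in bond order, and C6-C5 has made 61% of its change in bond order. The two breaking bonds have made 60% of their change in bond order on average. The blind forecast that the transition state would be central does not hold: the saddle point is late.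

What remains is the energy. Barriers are counted from the minimum at the reactant end of the path; unless something else is named they are given in electronic energy, in the gas phase, at ωB97M-V/def2-TZVP//B3LYP-D3(BJ)/def2-SVP. For the whole step the calculation gives a reaction energy of 24.1 kcal/mol in electronic energy between the minima at the two ends of the path at ωB97M-V/def2-TZVP//B3LYP-D3(BJ)/def2-SVP in the gas phase. Two continuum models come next. Going from the gas phase to the SMD (solvation model based on density) continuum model of acetonitrile at B3LYP-D3(BJ)/def2-SVP, in electronic energy, raises the barrier, counted from the reactant at its lowest located minimum, by 3.3 kcal/mol. Going from the gas phase to the SMD (solvation model based on density) continuum model of toluene at B3LYP-D3(BJ)/def2-SVP, in electronic energy, raises the barrier, counted from the reactant at its lowest located minimum, by 2.5 kcal/mol. Now the climb itself, across the functionals. In the calculation, the barrier in electronic energy above the minimum at the reactant end of the path in the gas phase, always with the saddle point and the minima on both sides as optimised at B3LYP-D3(BJ)/def2-SVP, comes to 56.8 kcal/mol at B3LYP-D3(BJ)/def2-SVP, 59.1 kcal/mol at M06-2X/6-31G(d), 57.5 kcal/mol at M06-2X/def2-TZVP, 60.7 kcal/mol at PBE0-D3(BJ)/def2-TZVP and 59.9 kcal/mol at ωB97M-V/def2-TZVP. The blind forecast of 46.0 kcal/mol for the barrier in electronic energy above the minimum at the reactant end of the path at ωB97M-V/def2-TZVP//B3LYP-D3(BJ)/def2-SVP in the gas phase lies 13.9 kcal/mol under the calculated value.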